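How do the bonds change in `C[Se@@:4]([CH2:3][C:5](C(F)(F)F)=[CH2:1])=[O:2]>>C[Se:4][O:2][CH2:1][C:5](C(F)(F)F)=[CH2:3]`, atom by atom?

The bond to make is C1-O2, and the bond to break is C3-Se4. As drawn, from left to right, this step is a [2,3]-sigmatropic rearrangement of an allylic sulfoxide or selenoxide (the Mislow-Evans type).

Take the left side, an allylic selenoxide. Se4 carries three groups: a methyl group, O2 by a double bond, and the methylene carbon C3. Its configuration is drawn as defined. C3 is joined to C5, which bears the trifluoromethyl group and is double-bonded to the methylene end C1.

The right side is an open chain in which O2 stands between two atoms, Se4 and C1. Se4 now has two neighbours, the methyl group and O2, each by a single bond, and no configuration is drawn at it. Se4-O2 drops to a single bond. C1 is a methylene carbon bonded to O2 and to C5, and C1-C5 drops to a single bond. C5-C3 rises to a double bond, and C3 becomes the methylene end of the product. At the transition state the reacting atoms C1, C5, C3, Se4 and O2 form a ring of five atoms.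

The comparison is of electronic energies in the gas phase; the geometries come from B3LYP-D3(BJ)/def2-SVP and stay the same at both levels; each reaction energy is taken between the reactant and the product, each at its lowest located minimum. This step's reaction energy reads -18.5 kcal/mol at B3LYP-D3(BJ)/def2-SVP and -11.3 kcal/mol at B3LYP-D3(BJ)/def2-TZVP: a shift of +7.2 kcal/mol. Among the 139 steps counted for this class, the median shift is +11.6 kcal/mol, with eight of ten between +6.5 kcal/mol and +13.0 kcal/mol; among those counted, this step lies inside that span. On a further step of the class, add 11.6 kcal/mol to the value at B3LYP-D3(BJ)/def2-SVP, and the result estimates that step's reaction energy at B3LYP-D3(BJ)/def2-TZVP; 5.1 kcal/mol is the margin, that span's farthest reach from its median; the margin is on the shift between the two levels alone, not on how accurate either level is. Applied to this step, the rule turns -18.5 kcal/mol into -6.9 kcal/mol (plus 11.6 kcal/mol); the calculation at B3LYP-D3(BJ)/def2-TZVP has -11.3 kcal/mol, a gap of 4.4 kcal/mol, inside the margin.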